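`COC(=O)[C:7](/[CH:8]=[N:5]/c1ccccc1OC)=[N+:4]=[N-:6]`

In the reactant, C7 carries the ester group and the diazo unit, whose inner nitrogen N4 is bound to the terminal nitrogen N6. C7 is also bound to C8, which bears one hydrogen and is doubly bonded to the imine nitrogen N5. N5 carries a phenyl ring with a methoxy group on the ring carbon next to the point of attachment. The atoms N6, N4, C7, C8 and N5 form an open chain of five atoms. The step as drawn is `COC(=O)[C:7](/[CH:8]=[N:5]/c1ccccc1OC)=[N+:4]=[N-:6]>>COC(=O)[c:7]1[cH:8][n:5](-c2ccccc2OC)[n:6][n:4]1`. The step drawn here, read from left to right, is a ring closure of an alpha-diazoimine to a 1,2,3-triazole.

Joining the two ends of the chain gives the five-membered ring of the product, and N5-N6 is the new bond. In the drawn product, C8-C7 rises to a double bond, and N5-C8 and C7-N4 drop to single bonds. The ester group stays on C7, the hydrogen on C8 and the aryl group on N5. How high is the saddle point of this ring closure, and how far does the number depend on the level at which the energy is taken?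

The saddle point and the minima on both sides were optimised at B3LYP-D3(BJ)/def2-SVP in the gas phase, and M06-2X/def2-TZVP and PBE0-D3(BJ)/def2-TZVP enter as single points on these structures. Energies are given in electronic energy at B3LYP-D3(BJ)/def2-SVP in the gas phase, unless something else is named, and a barrier is counted from the reactant at its lowest located minimum. For the passage from the open chain to the ring, the calculation finds a barrier of 5.5 kcal/mol in electronic energy above the reactant at its lowest located minimum at B3LYP-D3(BJ)/def2-SVP in the gas phase. Single-point energies on the same structures yield a barrier of 10.2 kcal/mol in electronic energy above the reactant at its lowest located minimum at M06-2X/def2-TZVP//B3LYP-D3(BJ)/def2-SVP in the gas phase. With the second set of single points, the saddle point stands at a barrier of 6.6 kcal/mol in electronic energy above the reactant at its lowest located minimum at PBE0-D3(BJ)/def2-TZVP//B3LYP-D3(BJ)/def2-SVP in the gas phase.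

The two ends of the step carry numbers of their own. Between the open-chain reactant and the triazole lies a reaction energy of -14.6 kcal/mol in electronic energy between the separate, relaxed molecules of the two sides at B3LYP-D3(BJ)/def2-SVP in the gas phase. The first set of single points puts this comparison at a reaction energy of -17.4 kcal/mol in electronic energy between the separate, relaxed molecules of the two sides at M06-2X/def2-TZVP//B3LYP-D3(BJ)/def2-SVP in the gas phase. The second set has a reaction energy of -19.5 kcal/mol in electronic energy between the separate, relaxed molecules of the two sides at PBE0-D3(BJ)/def2-TZVP//B3LYP-D3(BJ)/def2-SVP in the gas phase.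

What separates each single-point barrier from the barrier at the level of the geometry? Going from B3LYP-D3(BJ)/def2-SVP to M06-2X/def2-TZVP//B3LYP-D3(BJ)/def2-SVP, in electronic energy in the gas phase, raises the barrier, counted from the reactant at its lowest located minimum, by 4.7 kcal/mol. For the second set of single points, going from B3LYP-D3(BJ)/def2-SVP to PBE0-D3(BJ)/def2-TZVP//B3LYP-D3(BJ)/def2-SVP, in electronic energy in the gas phase, raises the barrier, counted from the reactant at its lowest located minimum, by 1.1 kcal/mol.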